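`O=C1CC[N+:7](=[CH2:8])[N-:5]1.C/[CH:9]=[CH:1]\[N+](=O)[O-]>>C[C@@H:9]1[N:5]2C(=O)CC[N:7]2[CH2:8][C@@H:1]1[N+](=O)[O-]`

`O=C1CC[N+:7](=[CH2:8])[N-:5]1.CCC(=O)/[CH:1]=[CH:9]\C>>CCC(=O)[C@H:1]1[CH2:8][N:7]2CCC(=O)[N:5]2[C@H:9]1C`

The two reactions shown share their class: either one, taken from left to right as drawn, is a 1,3-dipolar cycloaddition of an azomethine imine to an alkene.

The single change between the two reactions is the group on C1: a nitro group in the nitro member, a propanoyl group in the propanoyl member. The left-hand side of each reaction holds two molecules. One, common to both members, is a five-membered ring of N5, N7, two methylene carbons and a carbonyl carbon, with the exocyclic methylene carbon C8 double-bonded to N7; N7 carries a formal positive charge and N5 a formal negative charge. The other is an alkene with the double bond C1-C9, a methyl group on C9 and the varied group on C1. The right-hand side of each reaction is one bicyclic molecule: a new five-membered ring of C1, C8, N7, N5 and C9 shares N5 and N7 with the original ring. Two bonds form, C8-C1 and N5-C9. C8-N7 drops to a single bond, and C1-C9 drops to a single bond. N7 and N5 are neutral on the right-hand side. The varied group stands directly on C1 on both sides: on the left-hand side on an alkene carbon, on the right-hand side on a ring carbon bonded to C8 and C9. The nitro group is attached through its nitrogen, the propanoyl group through its carbonyl carbon.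

The four numbers rest on the structures optimised in the gas phase; one definition serves both members: right-hand side less left-hand side, taken between the separate, relaxed molecules of the two sides; what is compared throughout is the electronic reaction energy at B3LYP-D3(BJ)/def2-SVP; lower means further towards the negative; at 1.0 kcal/mol or less apart, two reaction energies are too close to call. The nitro member's reaction energy in the gas phase amounts to -44.0 kcal/mol, the propanoyl member's to -40.9 kcal/mol: the nitro member is lower in reaction energy by 3.1 kcal/mol. The nitro member has a reaction energy of -36.2 kcal/mol in a conductor-like polarizable continuum model of acetonitrile, the propanoyl member one of -34.2 kcal/mol, so that the nitro member lies 2.0 kcal/mol lower. Subtracting the nitro member's reaction energy from the propanoyl member's gives the energy of a formal exchange: the propanoyl member's reaction forwards, the nitro member's backwards. On going from the gas phase to the conductor-like model of acetonitrile the reaction energy of the nitro member shifts by +7.8 kcal/mol, the one of the propanoyl member by +6.7 kcal/mol; with its sign, the difference is +3.1 kcal/mol before and +2.0 kcal/mol after the change, 1.1 kcal/mol apart. Within the class (288 counted pairs from 303 reactions), one reaction energy shifts by 5.5 kcal/mol and a pair's difference by 0.8 kcal/mol (median sizes); in eight pairs out of ten the difference changes by 1.6 kcal/mol at most; a lower member is named in the gas phase in 200 pairs; in the conductor-like model of acetonitrile that member stays lower in 165, gives way in 3, and the call is too close in 32; this pair is one of the pairs counted for the class. If a further pair from the class is to be judged, the difference in the gas phase serves as the estimate in the conductor-like model of acetonitrile, to within 1.6 kcal/mol eight times out of ten; of the 200 ranked pairs the ranking survives in 165; one reaction energy alone shifts by 5.5 kcal/mol in the median, at least double the 0.8 kcal/mol of a difference; the counts compare one setting with the other and give no verdict on the continuum model. The rule, applied to this pair, misses by 1.1 kcal/mol, within the 1.6 kcal/mol allowed; the ranking is the same both times: the nitro member lies lower in the gas phase and in the conductor-like model of acetonitrile.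

How often such an estimate holds was counted on some computed cases of the class; for further cases it may hold less often.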